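In `C([N:9](Cc1c(C(c2ccc(cc2)Cl)=O)c(sc1)N)C(C)C)(C)C.[CH3:1][Cl:2]>>c1c(ccc(C(=O)c2c(N)scc2C[N+:9]([CH3:1])(C(C)C)C(C)C)c1)Cl.[Cl-:2]` two bonds change: N9-C1 forms and C1-Cl2 breaks. N9 is the amine nitrogen of the substrate, bonded to two isopropyl groups and to a methylene group on the thiophene ring; C1 is the methyl carbon of the chloromethane. In the product N9 bears four carbon substituents and a formal positive charge, and Cl2 stands apart as chloride. The step is a substitution of halide by a tertiary amine. The amino group and the ketone on the ring, and the ring chlorine of the aryl group, are bystanders in the drawn equation: none of their bonds appears among those that change.

How high is the saddle point between these two sides? And what does the phrase "the barrier" refer to: which kind of energy, and which zero beneath it? A convention comes in here: gas-phase electronic energy is meant, measured from the isolated molecules, save where noted. The neural network potential OrbMol v2 yielded energies and structures. On that footing this step carries a 27.3 kcal/mol barrier, in electronic energy, above the separate molecules. A single initial conformer underlies the barrier.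

The treatment of low modes after Grimme places the entropy of each vibration between that of a harmonic oscillator and that of a free rotor, closer to the rotor the softer the vibration, and it leaves zero-point energy and enthalpy harmonic. With low modes so treated, the same saddle point carries a 41.8 kcal/mol barrier, in free energy (1 atm, 298 K, low modes treated after Grimme), above the isolated molecules. On the scale of free energy, the barrier from the isolated molecules lies 14.5 kcal/mol higher than in electronic energy.

The two molecules apart are one zero for these numbers. The two partners also lie together in a minimum of their own, on the reactant side of the saddle point. How high does the barrier stand from there? The calculation places there a 34.1 kcal/mol barrier, in electronic energy, above the complex of the two partners. From the two partners' complex the electronic barrier is 6.8 kcal/mol higher than from the isolated molecules. The last number for this minimum is a 36.6 kcal/mol barrier, in free energy, above the complex of both partners. The potential was fitted to ωB97M-V with def2-TZVPD.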